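Bonds to make and break in `CS[C:5](=[S:9])[O:6][C@@H:2](C)[CH2:8]C#N>>CS[C:5]([SH:9])=[O:6].C/[CH:2]=[CH:8]/C#N`: H8-S9 forms, while H8-C8 and C2-O6 break. As drawn, from left to right, this step is a Chugaev elimination. The reactant `CS[C:5](=[S:9])[O:6][C@@H:2](C)[CH2:8]C#N` is a xanthate ester. Its C5 is the thiocarbonyl carbon: it carries S9 as a double-bonded sulfur, a methylthio group and O6, and O6 links it to C2. C2 is a stereocentre as drawn, with a methyl group, one hydrogen, O6 and C8 on it. C8 is a methylene carbon that bears H8, a second hydrogen and the cyano group. The product side has two separate molecules. One is `CS[C:5](=[O:6])[SH:9]`: O6-C5 rises to a double bond, which makes O6 a carbonyl oxygen, C5-S9 drops to a single bond, and S9 is now a thiol sulfur carrying the former H8. The other is the unsaturated nitrile `C/[CH:2]=[CH:8]/C#N`, in which C8-C2 rises to a double bond. Its methyl and cyano groups stand trans across that double bond as drawn, and C2 is a stereocentre no longer. At the transition state the reacting atoms form a ring of six atoms. Reaction energies are differences between the separate, relaxed molecules of the two sides; the geometries come from B3LYP-D3(BJ)/def2-SVP and stay the same at both levels; the comparison is of electronic energies in the gas phase. For this step the calculation gives a reaction energy of 6.5 kcal/mol at B3LYP/def2-SVP and of 13.4 kcal/mol at B3LYP-D3(BJ)/def2-SVP: a shift of +6.9 kcal/mol. Among the 148 steps counted for this class, the shift has a median of +7.6 kcal/mol, eight of ten from +5.4 kcal/mol to +10.0 kcal/mol; this step is among those counted and lies inside that span. For a further step of this class, the reaction energy at B3LYP-D3(BJ)/def2-SVP is estimated as the one at B3LYP/def2-SVP plus 7.6 kcal/mol, with a margin of 2.4 kcal/mol, that span's farthest reach from its median; such a margin covers the move from one level to the other and says nothing of the error left at the second. Worked on this step, 6.5 kcal/mol plus 7.6 kcal/mol makes 14.1 kcal/mol, where B3LYP-D3(BJ)/def2-SVP gives 13.4 kcal/mol, 0.7 kcal/mol away, inside the margin.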